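Start with what has to be made and broken in `C[C:5]#[N+:7][O-:8].CC(C)N(C)[C:1]#[N:2]>>CC(C)N(C)[c:1]1[o:8][n:7][c:5](C)[n:2]1`. As drawn, from left to right, this step is a 1,3-dipolar cycloaddition of a nitrile oxide to a nitrile. Two bonds form, C5-N2 and O8-C1, and no bond breaks outright: every atom of both molecules ends up in the one product.

The nitrile oxide `C[C:5]#[N+:7][O-:8]` has three reacting atoms in a row: C5, N7 and O8. C5 bears a methyl group and is triple-bonded to N7. N7 carries the formal positive charge. O8, at the end of the row, carries the formal negative charge and has a single bond to N7.

The nitrile `CC(C)N(C)[C:1]#[N:2]` brings two reacting atoms, C1 and N2, joined by a triple bond. N2 is a bare end with no substituent. C1 bears an amine nitrogen, and that nitrogen carries one methyl group and one isopropyl group. The bonds of that nitrogen stay as drawn, and so does the bond from C5 to its methyl group.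

C5-N2 forms at the carbon end of the nitrile oxide, and O8-C1 forms at its oxygen end. The triple bond C5-N7 drops to a ring bond, and so does the triple bond N2-C1. At the saddle point the reacting atoms C5, N7, O8, C1 and N2 form a ring of five atoms.

The product `C[c:5]1[n:7][o:8][c:1](N(C)C(C)C)[n:2]1` has a new five-membered ring, closed by C5-N2 and O8-C1. The formal charges on N7 and O8 are gone. C5 now bears its methyl group with N2 and N7 as ring neighbours, and C1 bears the amine nitrogen with O8 and N2 as ring neighbours.

Counted from the separated molecules; in this class two molecules meet at the saddle point; all at B3LYP-D3(BJ)/def2-SVP in the gas phase, the geometries and harmonic frequencies too. Zero-point energy is what a molecule's vibrations keep at absolute zero; a barrier takes in its change from starting point to saddle point. A correction of +0.7 kcal/mol leads from 8.4 kcal/mol in electronic energy to 9.1 kcal/mol with zero-point energy. In the 56 reactions counted for this class the median correction is +0.7 kcal/mol, four in five from +0.4 kcal/mol to +1.2 kcal/mol. For a further reaction of the class: its electronic barrier plus 0.7 kcal/mol, margin 0.5 kcal/mol: enough in at least four of five counted reactions. 8.4 kcal/mol plus 0.7 kcal/mol makes 9.1 kcal/mol; computed: 9.1 kcal/mol; the gap, 0.0 kcal/mol, lies inside the margin.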